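`CO[C:5]1=[C:6](OC(C)=O)[CH2:1][N:2]=[N:3][CH2:7]1`

On seeing the structures, the forecaster thought of an azo unit held in a six-membered ring between two saturated carbons, C1 and C7. The step as drawn is `CO[C:5]1=[C:6](OC(C)=O)[CH2:1][N:2]=[N:3][CH2:7]1>>CO[C:5]([C:6](OC(C)=O)=[CH2:1])=[CH2:7].[N:2]#[N:3]`. As drawn, from left to right, this step is a retro-Diels-Alder loss of dinitrogen from a 3,6-dihydropyridazine to a diene.

Going around the ring, the methylene carbon C1 is joined to N2, N2 is doubly bonded to N3, N3 is joined to the methylene carbon C7, C7 is joined to C5, C5 is doubly bonded to C6, and C6 is bonded back to C1. C5 carries the methoxy group and C6 carries the acetoxy group. On the way to the products C1-N2 and C7-N3 break, the two nitrogens leave as dinitrogen, C1-C6 and C5-C7 rise to double bonds, and C6-C5 drops to a single bond. What remains is the diene `C=C(OC)C(=C)OC(C)=O` beside `N#N`.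

The forecaster expected a very large driving force from this change. It reasoned that trading the weak carbon-nitrogen bonds for dinitrogen and a conjugated diene should pay heavily. A step so strongly downhill should reach its transition state early, with the two carbon-nitrogen bonds moderately stretched and the azo unit part way to a triple bond. The forecaster expected the two ring substituents to matter slightly as well. It thought the methoxy group the stronger donor of the two. It reasoned that C7-N3 next to that group should trail slightly, and that C1-N2 next to the acetoxy group should stretch a bit further. For the height of the climb, the forecaster judged that dinitrogen loss from such a ring should be easy at or just above room temperature. It guessed a figure for that barrier and a length for each of the two breaking bonds.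

In the calculation, the path runs in one stage. The path opens with C1-N2 measuring 1.50 Å at the reactant end of the path and C7-N3 measuring 1.50 Å. The optimised transition state has C1-N2 measuring 1.76 Å at the transition state. The forecast of 2.12 Å for C1-N2 was 0.36 Å too long. Across the ring, the same structure has C7-N3 measuring 1.84 Å. The forecast of 2.05 Å for C7-N3 was 0.21 Å too long. The guess that C1-N2 would stretch further did not hold, as C7-N3 is slightly the longer of the two.

By bond order is meant the Wiberg bond order in the IAO basis, by charge the IAO charge, at B3LYP-D3(BJ)/def2-SVP. Between carbon and nitrogen the transition state shows a bond order of 0.65 for C1-N2 at the transition state and a bond order of 0.60 for C7-N3. C1-N2 has made 33% of its change in bond order, and C7-N3 has made 38% of its change in bond order. C7-N3 and C1-N2 are about equally far along at the transition state. In the carbon frame the calculation has a bond order of 1.23 for C1-C6 at the transition state and a bond order of 1.24 for C5-C7. The bond between those two comes with a bond order of 1.44 for C6-C5, and the nitrogen pair shows a bond order of 2.32 for N3-N2. On average the two breaking bonds stand at 35% of their change in bond order. The blind forecast that the transition state would be early holds: the transition state is early.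

That leaves the energies. Energies are given in free energy (harmonic, 1 M) at ωB97M-V/def2-TZVP//B3LYP-D3(BJ)/def2-SVP in the gas phase, unless something else is named, and a barrier is counted from the minimum at the reactant end of the path. The whole step carries a reaction energy of -50.8 kcal/mol in free energy (harmonic, 1 M) between the minima at the two ends of the path at ωB97M-V/def2-TZVP//B3LYP-D3(BJ)/def2-SVP in the gas phase. The computed climb to the transition state is a barrier in free energy (harmonic, 1 M) above the minimum at the reactant end of the path at ωB97M-V/def2-TZVP//B3LYP-D3(BJ)/def2-SVP in the gas phase that comes to 10.2 kcal/mol. The blind forecast of 25.0 kcal/mol for the barrier in free energy (harmonic, 1 M) above the minimum at the reactant end of the path at ωB97M-V/def2-TZVP//B3LYP-D3(BJ)/def2-SVP in the gas phase was 14.8 kcal/mol too high.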